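The bonds to be made and broken are read from `NC(=O)/[CH:6]=[CH:1]/[CH2:8][O:4][C:5]#[N:3]>>NC(=O)[C@@H:6]([N:3]=[C:5]=[O:4])[CH:1]=[CH2:8]`: N3-C6 forms and O4-C8 breaks. The step drawn here, read from left to right, is a [3,3]-sigmatropic rearrangement of an allylic cyanate or thiocyanate to an isocyanate or isothiocyanate. The reactant, `[N:3]#[C:5][O:4][CH2:8]/[CH:1]=[CH:6]/C(N)=O`, is a four-carbon chain with a primary amide group at one end and a cyanate group at the other. The amide carbon carries an amino group and a carbonyl oxygen, bears no label, and is attached to C6. C6 also bears one hydrogen and is joined to C1 by a double bond, drawn trans. C1 bears one hydrogen and is joined to C8, a methylene carbon with two hydrogens. C8 holds O4, O4 holds C5, and C5 is tied to N3 by a triple bond. N3 is the terminal atom of the cyanate group and bears no hydrogen. In the reactant, N3 and C6 are separated by five bonds along the path N3, C5, O4, C8, C1, C6. At the saddle point these six reacting atoms form a ring. Four other bonds change their order. C1-C6 drops to a single bond, C8-C1 rises to a double bond, and C5-O4 rises to a double bond. N3-C5 is triple as drawn in the reactant and double as drawn in the product. The product, `[CH2:8]=[CH:1][C@H:6]([N:3]=[C:5]=[O:4])C(N)=O`, has a terminal vinyl group made up of C1 and C8, and an isocyanate group ending in O4. C6 is now a stereocentre bearing N3, C1, the amide carbon and one hydrogen. Counted from the reactant at its lowest located minimum: electronic energies, gas phase, geometries from B3LYP-D3(BJ)/def2-SVP throughout. Between B3LYP-D3(BJ)/def2-SVP and ωB97M-V/def2-TZVP this step's barrier moves by +5.5 kcal/mol: from 12.1 kcal/mol to 17.6 kcal/mol. For that change the class's median is +5.1 kcal/mol over 165 steps computed alike; eight of ten lie between +4.1 kcal/mol and +6.9 kcal/mol; this step lies inside that span. In eight of ten or more of these steps the class's median, added to the barrier at B3LYP-D3(BJ)/def2-SVP, gave the barrier at ωB97M-V/def2-TZVP to within 1.8 kcal/mol: on a next step of the class computed alike allow for that much. This step's own sum, 17.2 kcal/mol, misses its barrier at ωB97M-V/def2-TZVP by 0.4 kcal/mol: within the allowance.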